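`C/[CH:1]=[CH:2]\O.N[NH:7][CH:9]=O`

Let us put the bonds on the board: C1-C9 forms, C2-N7 forms, and N7-C9 breaks. The two molecules are `C/[CH:1]=[CH:2]\O` and `N[NH:7][CH:9]=O`, and what we are heading for is `C[C@@H:1]([CH:9]=O)[C@H:2](O)[NH:7]N`.

We read it off the drawings. C1 and C2 are the two carbons of the double bond in the enol; C1 bears the methyl group and C2 the hydroxyl group. In the other molecule N7 is joined to the formyl carbon C9 and also carries the terminal amino group. In the product the formyl group stands on C1 and the hydrazine nitrogen N7 stands on C2, so the amide bond has been laid open across the alkene. C2-C1 drops to a single bond. At the saddle point the reacting atoms C1, C2, N7 and C9 form a ring of four atoms.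

All structures along this step, the saddle point and the minima on both sides, were optimised at B3LYP-D3(BJ)/def2-SVP; every other level is a single point on them. How high is the barrier, and by how much does the number differ when we name another level?

We fix our convention once: energies are given in electronic energy at B3LYP-D3(BJ)/def2-SVP in the gas phase, unless something else is named, and a barrier is counted from the separated molecules.

We take the shifts to begin with, staying with the same basis set. In electronic energy in the gas phase, the change from B3LYP-D3(BJ)/def2-SVP to B3LYP/def2-SVP//B3LYP-D3(BJ)/def2-SVP raises the barrier, counted from the separated molecules, by 6.4 kcal/mol. Then we turn to the level with the other basis set as well. In electronic energy in the gas phase, the change from B3LYP-D3(BJ)/def2-SVP to ωB97M-V/def2-TZVP//B3LYP-D3(BJ)/def2-SVP raises the barrier, counted from the separated molecules, by 3.2 kcal/mol.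

Now the barriers themselves, in that order of levels: keeping the structures of the saddle point and of the minima on both sides as B3LYP-D3(BJ)/def2-SVP gave them, the barrier in electronic energy above the separated molecules in the gas phase is 43.6 kcal/mol at B3LYP-D3(BJ)/def2-SVP, 50.0 kcal/mol at B3LYP/def2-SVP and 46.8 kcal/mol at ωB97M-V/def2-TZVP.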